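`[H]/N=c1\c(S(=O)(=O)c2ccccc2)c(SC)nc2n1cc(C)c[c:2]2[I:4].[Cu:6]<-1(<-[NH](CC[NH:5]1C)C)[N:3]1C(CCC1)=[O:1]`

You asked what becomes of the organic partner, and the place to look is ring carbon C2, where iodine I4 is bound. That carbon belongs to a fused pair of rings sharing a nitrogen; around them sit a methyl group, a methylthio group, a phenylsulfonyl group and an imine whose nitrogen carries hydrogen. Here is the whole step, with copper Cu6 as the other partner: `[H]/N=c1\c(S(=O)(=O)c2ccccc2)c(SC)nc2n1cc(C)c[c:2]2[I:4].[Cu:6]<-1(<-[NH](CC[NH:5]1C)C)[N:3]1C(CCC1)=[O:1]>>[Cu:6]<-1([I:4])(<-[NH:5](C)CC[NH]1C)([c:2]1c2n(cc(c1)C)/c(c(c(n2)SC)S(=O)(c1ccccc1)=O)=N/[H])[N:3]1CCCC1=[O:1]`. The step is the cleavage of an aryl-halogen bond at a neutral copper complex, an oxidative addition. At the start the two drawn molecules make up a single complex. At the start Cu6 bears dimethylethylenediamine and a deprotonated pyrrolidinone. Nitrogen N3 of the ring carries the metal, oxygen O1 is its carbonyl oxygen, and hydrogen H5 sits on an amine nitrogen of the diamine. Arrows in the drawing mark ligands that give both electrons of the bond. Both energies and geometries were computed with OrbMol v2, a neural network potential. By the drawing, Cu6-C2 and Cu6-I4 form, and C2-I4 breaks.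

The drawing leaves a few things open. Does the organic partner touch the metal before the climb? Which spin state carries the step? How far has iodine I4 travelled from C2 at the saddle point? Does hydrogen H5 find oxygen O1 along the way? Let us take them in turn.

The aryl halide is not yet bound to Cu6 at the start, and its approach is part of the climb. All three points were computed with paired spins, as a singlet. Now the shape, beginning with the bond that breaks. At the start C2-I4 is 2.08 Å, at the transition state 2.46 Å, at the end 3.12 Å. Cu6-C2 goes from 2.00 Å in the transition structure to 1.90 Å at the end, and at the transition state Cu6-I4 is 2.52 Å, at the end 2.53 Å. The angle C2-Cu6-I4 is 65° in the transition state and 89° at the end. OrbMol v2 was trained to match ωB97M-V in def2-TZVPD. Look at the ring ligand as well. At the transition state Cu6-N3 is 2.01 Å, at the end 1.91 Å. At the start the distance H5···O1 is 3.7 Å, at the saddle point 1.9 Å, at the end 1.9 Å.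

Now the energies. The measure is gas-phase electronic energy, from the starting form; a small network taught on like steps at ωB97M-V/def2-TZVPD adjusted the electronic energies and left the geometries unchanged. The walk from the start to the saddle point meets a 17.0 kcal/mol barrier. Only one starting arrangement and conformer of the partners was followed. The second minimum sits 11.9 kcal/mol above the first, and the end faces a barrier of 5.1 kcal/mol for the way back. Zero-point energy is left out of the electronic energies. The earlier and later steps of the cycle were not computed.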